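`CCC(=O)[CH2:4][c:3]1[n:1][o:6][c:2](=O)[o:8]1>>CCC(=O)[CH2:4][N:1]=[C:3]=[O:8].O=[C:2]=[O:6]`

`CC(C)C[CH2:4][c:3]1[n:1][o:6][c:2](=O)[o:8]1>>CC(C)C[CH2:4][N:1]=[C:3]=[O:8].O=[C:2]=[O:6]`

As drawn, from left to right, either reaction is a loss of carbon dioxide from a dioxazolone to an isocyanate (the Lossen type).

The single change between the two structures is the group on C4: the propanoyl member bears a propanoyl group there, its carbonyl carbon bonded directly to C4, and the isobutyl member bears an isobutyl group, attached through its own methylene carbon. In both members C4 is a methylene carbon that links this group to a heterocycle. Each reactant holds a five-membered ring of two carbons, one nitrogen and two oxygens. Within that ring, C3 carries C4 and is bonded to N1 and O8; N1 is bonded to O6; and C2, which bears the exocyclic oxygen, is bonded to O6 and O8. The same bonds change in both reactions. C4-N1 forms, while C4-C3, N1-O6 and C2-O8 break. C3-O8 rises to a double bond, and O6-C2 rises to a double bond. The changed group therefore sits on an atom that forms one bond and breaks another. Each reaction gives two products: carbon dioxide, made up of C2, O6 and the exocyclic oxygen, and an isocyanate, whose chain of N1, C3 and O8 is attached through N1 to C4 and its group.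

The level and the medium stay the same throughout: B3LYP-D3(BJ)/def2-SVP, in the gas phase; both kinds of energy are computed on one set of geometries, optimised at B3LYP-D3(BJ)/def2-SVP, with the harmonic frequencies from there; either member's barrier starts from the reactant at its lowest located minimum; no lower barrier is named where the two lie within 1.0 kcal/mol; to get the zero-point-corrected energy, the harmonic vibrations' zero-point energy is added to the electronic energy. In electronic energy one finds a barrier of 37.8 kcal/mol for the propanoyl member and of 39.2 kcal/mol for the isobutyl member; the propanoyl member's is the lower by 1.4 kcal/mol. The propanoyl member comes to a barrier of 34.7 kcal/mol in the zero-point-corrected energy, the isobutyl member to one of 35.9 kcal/mol; the gap is 1.2 kcal/mol, and the lower barrier is the propanoyl member's. The change from electronic energy to the zero-point-corrected energy moves the propanoyl member's barrier by -3.1 kcal/mol and the isobutyl member's by -3.3 kcal/mol; with its sign, as the isobutyl member's barrier less the propanoyl member's, the gap reads +1.4 kcal/mol and then +1.2 kcal/mol: a move of 0.2 kcal/mol. With 269 pairs of 190 reactions of this class counted, the sizes of the moves have these medians: 3.2 kcal/mol for a barrier, 0.1 kcal/mol for a gap; for eight of ten gaps the move is 0.1 kcal/mol or less; 63 of the pairs have a gap that is called in electronic energy: in the zero-point-corrected energy the order is kept in 55 of these, turned round in none and too close to call in 8; this pair is among those counted. When a further pair of the class is taken up, take the gap in electronic energy as the estimate of the gap in the zero-point-corrected energy, usually to within 0.1 kcal/mol; a single barrier is another matter: its median move, 3.2 kcal/mol, is at least twice the gap's, 0.1 kcal/mol; the 0.1 kcal/mol comes from the spread of the gaps' moves and says nothing of the error of the harmonic treatment. The gap of this pair moves by 0.2 kcal/mol, which lies beyond the 0.1 kcal/mol that covers eight cases of ten; the pair's order holds: the propanoyl member has the lower barrier in electronic energy and in the zero-point-corrected energy.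

How often such an estimate holds was counted on some computed cases of the class; for further cases it may hold less often.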